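In the alkene `C[C:1](C)=[CH:7][N+](=O)[O-]`, C1 carries two methyl groups and C7 carries one hydrogen and the nitro group. In the azide `N#Cc1ccc([N:3]=[N+:2]=[N-:6])cc1`, N3 carries the 4-cyanophenyl ring, N2 is the central nitrogen of the chain and N6 is its bare terminal nitrogen. The addition of these two molecules is drawn as `N#Cc1ccc([N:3]=[N+:2]=[N-:6])cc1.C[C:1](C)=[CH:7][N+](=O)[O-]>>C[C:1]1(C)[N:6]=[N:2][N:3](c2ccc(C#N)cc2)[C@@H:7]1[N+](=O)[O-]`. N3-C7 forms and N6-C1 forms, while C7-C1 drops to a single bond and N3-N2 drops to a single bond. C1, N6, N2, N3 and C7 make up the ring of five atoms in the product.

The same alkene and the same two new bonds recur in all six members. Only the group on N3 varies, and it sits directly on a reacting atom. Five members carry a phenyl ring on N3. The 4-cyanophenyl, 4-chlorophenyl and 4-fluorophenyl members have one substituent on the ring carbon opposite N3. The 3-fluorophenyl member has its fluorine on a ring carbon two bonds from the carbon bearing N3. The pentafluorophenyl member, `[N-:6]=[N+:2]=[N:3]c1c(F)c(F)c(F)c(F)c1F`, has fluorine on all five remaining ring carbons, with one on each side of the carbon bearing N3. The isopropyl member, `CC(C)[N:3]=[N+:2]=[N-:6]`, has no ring at all: N3 is bonded to a carbon bearing two methyl groups.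

From the structures the forecaster reasoned that the nitro group would leave the alkene electron-poor. The forecaster argued that whatever put density on the azide would lower the barrier and that whatever drained density from it would raise the barrier. The forecaster expected that the isopropyl member would have the lowest barrier, since an alkyl group should be a pure donor. Among the rings the barrier should climb with the withdrawing power of the substituent. The forecaster judged that the 4-fluorophenyl ring would withdraw least, that the 4-chlorophenyl ring would withdraw somewhat more, that the 3-fluorophenyl ring would withdraw more again and that the 4-cyanophenyl ring would drain the azide most among the rings with one substituent. The forecaster expected that the pentafluorophenyl member would be the hardest case. Its fluorines should drain the azide, and those beside N3 should push against the approaching carbon.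

For the energies that follow, unless something else is named, an energy here is an electronic energy at ωB97M-V/def2-TZVP on geometries from B3LYP-D3(BJ)/def2-SVP in the gas phase and a barrier is counted from the separated molecules. The blind forecast that the barriers would rise in the order the isopropyl member, the 4-fluorophenyl member, the 4-chlorophenyl member, the 3-fluorophenyl member, the 4-cyanophenyl member and the pentafluorophenyl member does not hold: in rising order of the barrier in electronic energy above the separated molecules at ωB97M-V/def2-TZVP//B3LYP-D3(BJ)/def2-SVP in the gas phase: the pentafluorophenyl member, 18.4 kcal/mol; the 4-fluorophenyl member, 19.8 kcal/mol, and the isopropyl member, 19.8 kcal/mol, and the 4-chlorophenyl member, 20.1 kcal/mol, and the 3-fluorophenyl member, 20.5 kcal/mol, and the 4-cyanophenyl member, 20.6 kcal/mol, about the same. The spread of the series comes to a range of 2.2 kcal/mol between the lowest and the highest value of the barrier in electronic energy above the separated molecules at ωB97M-V/def2-TZVP//B3LYP-D3(BJ)/def2-SVP in the gas phase in the series.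

Does the reaction energy go along with the barrier here? In rising order of the reaction energy in electronic energy between the separate, relaxed molecules of the two sides at ωB97M-V/def2-TZVP//B3LYP-D3(BJ)/def2-SVP in the gas phase: the 3-fluorophenyl member, -33.7 kcal/mol, and the pentafluorophenyl member, -33.7 kcal/mol, and the 4-cyanophenyl member, -33.6 kcal/mol, and the 4-chlorophenyl member, -33.4 kcal/mol, and the isopropyl member, -33.4 kcal/mol, and the 4-fluorophenyl member, -33.3 kcal/mol, about the same. Across the series the barrier in electronic energy above the separated molecules at ωB97M-V/def2-TZVP//B3LYP-D3(BJ)/def2-SVP in the gas phase shows no usable straight-line relation with the reaction energy in electronic energy between the separate, relaxed molecules of the two sides at ωB97M-V/def2-TZVP//B3LYP-D3(BJ)/def2-SVP in the gas phase.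

What do the two new bonds look like at the saddle point? In every member the reacting atoms form a ring of five atoms there. With the isopropyl group on N3, N6-C1 at the transition state of the isopropyl member, 2.02 Å, is shorter than N3-C7, 2.11 Å. With the pentafluorophenyl ring on N3, N3-C7 at the transition state of the pentafluorophenyl member, 2.14 Å, is longer than N6-C1, 2.00 Å. The 4-chlorophenyl azide has 2.16 Å for N3-C7 and 2.00 Å for N6-C1 at the transition state of the 4-chlorophenyl member, and the 4-fluorophenyl azide has 2.16 Å for N3-C7 and 2.00 Å for N6-C1 at the transition state of the 4-fluorophenyl member. The 3-fluorophenyl ring gives 2.15 Å for N3-C7 and 2.00 Å for N6-C1 at the transition state of the 3-fluorophenyl member, and the 4-cyanophenyl ring gives 2.15 Å for N3-C7 and 2.00 Å for N6-C1 at the transition state of the 4-cyanophenyl member.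

How far have these bonds come at that point? Here bond orders are Wiberg bond orders in the IAO basis, at B3LYP-D3(BJ)/def2-SVP. The transition state is early in all six members. For the isopropyl azide, the two forming bonds have made 39% of their change in bond order on average at the transition state of the isopropyl member. For the 4-cyanophenyl azide, the two forming bonds have made 38% of their change in bond order on average at the transition state of the 4-cyanophenyl member. The evenness of the two changes appears as a synchronicity of 0.86 at the transition state of the isopropyl member, a synchronicity of 0.83 at the transition state of the 4-cyanophenyl member and a synchronicity of 0.81 at the transition state of the pentafluorophenyl member.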